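What can be read off the structures before any number is asked for? The alcohol `C#[C:8][CH2:1][OH:7]` carries a hydroxyl group, O7 with H7, on the methylene carbon C1, and C1 is joined to the alkyne carbon C8. The partner `CN(C)[C:5](O)=[O:6]` has a carbonyl carbon C5 that bears a dimethylamino group and a hydroxyl group beside its double bond to O6. The products are `[O:7]=[CH2:1]` and `C#[C:8][C:5](O)(N(C)C)[OH:6]`. Going from one side to the other, C8-C5 forms and H7-O6 forms, while C1-C8 breaks and O7-H7 breaks. C1-O7 rises to a double bond, and C5-O6 drops to a single bond. The reacting atoms close a ring of six atoms at the transition state.

What would one expect from that alone? The forecaster reasoned that the bond from the carbinol carbon to an alkyne carbon is strong and that nothing stabilises the fragments. It reasoned that the nitrogen and the hydroxyl oxygen on the carbonyl carbon push electron density onto it, so that this carbon should be a poor acceptor for the alkynyl group. On both counts the barrier was expected to be very high. The forecaster thought that the hydrogen would move across early and build alkoxide character on the alcohol oxygen, which would then push the alkynyl group out. The hydrogen shift should thus come before the carbon-carbon cleavage, and the path would run in two stages, hydrogen motion and then skeletal change. The forecaster judged that the products should be no more stable than the reactants, so that the transition state would be late.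

Two conventions have to be known before anything is checked. On the energies, the level is B3LYP-D3(BJ)/def2-SVP in the gas phase and the energies are given in electronic energy, unless something else is named; a barrier is counted from the complex of the two partners. On the bonds, the bond orders are of Wiberg's kind, in the IAO basis.

Where do the four changing bonds stand at a point on the reactant side of the path? In the calculation, at 24% of the stretch of the path in which the bonds change the electronic energy at B3LYP-D3(BJ)/def2-SVP in the gas phase is 41.4 kcal/mol above the complex of the two partners, with C8-C5 at 2.48 Å (bond order 0.05), H7-O6 at 1.47 Å (0.20), C1-C8 at 1.90 Å (0.78), O7-H7 at 1.01 Å (0.67).

What needs looking at next is the same four bonds on the product side of the summit, the new carbon-carbon bond among them. There, at 77% of that stretch the energy is 62.4 kcal/mol, with C8-C5 at 1.88 Å (bond order 0.64), H7-O6 at 0.99 Å (0.71), C1-C8 at 2.44 Å (0.12), O7-H7 at 1.58 Å (0.14).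

Where between these two points is the summit? The computed path answers that the transition state lies at 58% of the stretch of the path in which the bonds change. Regarding its position, the blind forecast that the transition state would be late holds: judged by how far the bond changes have come, the transition state is late.

Which of the bonds can be put in sequence? For the hydrogen and the new carbon-carbon bond the matter is settled: along the path C8-C5 lags behind O7-H7. The two bonds to H7 can be asked about as a pair, and along the path O7-H7 and H7-O6 change together. On hydrogen shift against cleavage, the blind forecast that O7-H7 would change before C1-C8 along the path stays open: the calculation does not settle it. The forecast that the path would run in two stages does not hold: along the path the bonds change in one stage.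

How high is the summit? The path's own level yields a barrier of 67.0 kcal/mol in electronic energy above the complex of the two partners at B3LYP-D3(BJ)/def2-SVP in the gas phase. Does a second level move it? A single-point energy on the same geometry gives a barrier of 69.9 kcal/mol in electronic energy above the complex of the two partners at ωB97M-V/def2-TZVP//B3LYP-D3(BJ)/def2-SVP in the gas phase. As for the height, the blind forecast of 50.0 kcal/mol for the barrier in electronic energy above the complex of the two partners at B3LYP-D3(BJ)/def2-SVP in the gas phase came out 17.0 kcal/mol too low.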